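We put the step on the board: `C[C:4](C)(c1ccc(C#N)cc1)[C:7](=[O:5])[N-:9][Cl:2]>>C[C:4](C)(c1ccc(C#N)cc1)[N:9]=[C:7]=[O:5].[Cl-:2]`. C4 carries two methyl groups and a benzene ring with a cyano group para to C4, and its fourth bond goes to the carbonyl carbon C7. C7 holds O5 and N9, and N9 bears the formal negative charge and Cl2.

As drawn, from left to right, this step is a Hofmann rearrangement of an N-haloamide anion to an isocyanate and a halide ion.

Reading across the arrow, we count one bond that forms, C4-N9, and two that break, C4-C7 and N9-Cl2. C7-N9 rises to a double bond, and Cl2 leaves as an ion. So C4 has to move from C7 to N9 as N9 gives up Cl2. Do these changes share a single saddle point, or does an intermediate lie between them? If they share one, how does the motion divide among the three bonds?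

The calculation finds that the path has a single stage. Its saddle point has a single imaginary frequency of 431i cm-1, and the optimised structure there has lengths of 2.24 Å for C4-N9 and 1.83 Å for C4-C7 and 2.36 Å for N9-Cl2 at the transition state. For scale, the two breaking bonds start from a C4-C7 distance of 1.57 Å at the reactant end of the path and an N9-Cl2 distance of 1.82 Å. The new bond has a C4-N9 distance of 1.45 Å at the product end of the path.

To grade progress we need a scale: the charges are IAO charges and the bond orders are of Wiberg's kind, in the IAO basis, at B3LYP-D3(BJ)/ma-def2-SVP (with p functions on hydrogen). How far has each bond come? N9-Cl2 has made 60% of its change in bond order at the transition state, and C4-C7 has made 43% of its change in bond order. For the new bond, C4-N9 has made 19% of its change in bond order. Which bond trails along the path? Along the path C4-N9 lags behind N9-Cl2, and along the path C4-N9 lags behind C4-C7. And where does this point lie between the two ends? The saddle point is central, and the three forming and breaking bonds have made 41% of their change in bond order on average at the transition state.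

Where does the negative charge go as the chlorine departs? We start with N9 with a charge of -0.53 e at the reactant end of the path and Cl2 with a charge of -0.14 e. Beside those we write N9 with a charge of -0.36 e at the transition state and Cl2 with a charge of -0.66 e.

Now we turn to the height of the climb. Unless something else is named, barriers are counted from the minimum at the reactant end of the path and given in electronic energy, in a conductor-like polarizable continuum model of water, at ωB97M-V/def2-TZVP//B3LYP-D3(BJ)/ma-def2-SVP (with p functions on hydrogen); the geometries were optimised in that medium too. For this step the calculation gives a 22.3 kcal/mol barrier above the minimum at the reactant end of the path, in electronic energy at ωB97M-V/def2-TZVP//B3LYP-D3(BJ)/ma-def2-SVP (with p functions on hydrogen) in a conductor-like polarizable continuum model of water. Beyond the saddle point, the step closes with a reaction energy that comes to -40.3 kcal/mol between the minima at the two ends of the path, in electronic energy at ωB97M-V/def2-TZVP//B3LYP-D3(BJ)/ma-def2-SVP (with p functions on hydrogen) in a conductor-like polarizable continuum model of water.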